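In `[CH:7]#[N+:4][S-:1].C/[N:8]=[CH:3]/CC(F)(F)F>>C[N:8]1[S:1][N:4]=[CH:7][C@H:3]1CC(F)(F)F` the bonds to be made are C7-C3 and S1-N8. No bond breaks outright in the drawing. C3-N8 drops to a single bond. C7-N4, drawn triple on the left, stands double on the right. N8 carries a methyl group, and C3 carries the trifluoroethyl group. The product has a five-membered ring of S1, N4, C7, C3 and N8. As drawn, from left to right, this step is a 1,3-dipolar cycloaddition of a nitrile sulfide to an imine. This way round is computed here as a rival to the other one; whether partners of these two kinds take it in an experiment is not said here.

Where do the structures behind the energies come from? The saddle point and the minima on both sides were optimised at B3LYP-D3(BJ)/def2-SVP, and every other level used here is a single point on those geometries.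

How high is the barrier on that first footing, and what number does each single point put on it? Barriers are counted from the separated molecules; unless something else is named they are given in electronic energy, in the gas phase, at B3LYP-D3(BJ)/def2-SVP. For the optimised saddle point the calculation gives a barrier of 10.1 kcal/mol in electronic energy above the separated molecules at B3LYP-D3(BJ)/def2-SVP in the gas phase.

Now the single points, one functional after another. The first of them brings a barrier of 9.2 kcal/mol in electronic energy above the separated molecules at PBE0-D3(BJ)/def2-SVP//B3LYP-D3(BJ)/def2-SVP in the gas phase. The second has a barrier of 15.6 kcal/mol in electronic energy above the separated molecules at M06-2X/6-311+G(d,p)//B3LYP-D3(BJ)/def2-SVP in the gas phase. Then come two single points that share one functional and differ in basis set. The first of this pair brings a barrier of 14.7 kcal/mol in electronic energy above the separated molecules at ωB97X-D/def2-SVP//B3LYP-D3(BJ)/def2-SVP in the gas phase. The second of the pair has a barrier of 18.0 kcal/mol in electronic energy above the separated molecules at ωB97X-D/def2-TZVP//B3LYP-D3(BJ)/def2-SVP in the gas phase. The final single point brings a barrier of 16.0 kcal/mol in electronic energy above the separated molecules at ωB97M-V/def2-TZVP//B3LYP-D3(BJ)/def2-SVP in the gas phase.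

What of the two ends of the step? The optimised minima give a -30.5 kcal/mol reaction energy in electronic energy between the separate, relaxed molecules of the two sides at B3LYP-D3(BJ)/def2-SVP in the gas phase. Taken in the same sequence, the single points begin with a -38.9 kcal/mol reaction energy in electronic energy between the separate, relaxed molecules of the two sides at PBE0-D3(BJ)/def2-SVP//B3LYP-D3(BJ)/def2-SVP in the gas phase. Then comes a -33.3 kcal/mol reaction energy in electronic energy between the separate, relaxed molecules of the two sides at M06-2X/6-311+G(d,p)//B3LYP-D3(BJ)/def2-SVP in the gas phase. The pair sharing a functional has a -36.1 kcal/mol reaction energy in electronic energy between the separate, relaxed molecules of the two sides at ωB97X-D/def2-SVP//B3LYP-D3(BJ)/def2-SVP in the gas phase. Its second entry is a -34.7 kcal/mol reaction energy in electronic energy between the separate, relaxed molecules of the two sides at ωB97X-D/def2-TZVP//B3LYP-D3(BJ)/def2-SVP in the gas phase. The sequence closes with a -38.5 kcal/mol reaction energy in electronic energy between the separate, relaxed molecules of the two sides at ωB97M-V/def2-TZVP//B3LYP-D3(BJ)/def2-SVP in the gas phase.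

How far does each single-point barrier stand from the one on the optimised structures? Beginning again with the first single point, set against B3LYP-D3(BJ)/def2-SVP, PBE0-D3(BJ)/def2-SVP//B3LYP-D3(BJ)/def2-SVP moves the barrier, counted from the separated molecules, by 0.9 kcal/mol, which counts as about the same, both in electronic energy in the gas phase. For the second, set against B3LYP-D3(BJ)/def2-SVP, M06-2X/6-311+G(d,p)//B3LYP-D3(BJ)/def2-SVP raises the barrier, counted from the separated molecules, by 5.5 kcal/mol, both in electronic energy in the gas phase. In the pair sharing a functional, set against B3LYP-D3(BJ)/def2-SVP, ωB97X-D/def2-SVP//B3LYP-D3(BJ)/def2-SVP raises the barrier, counted from the separated molecules, by 4.6 kcal/mol, both in electronic energy in the gas phase. For the other one of the pair, set against B3LYP-D3(BJ)/def2-SVP, ωB97X-D/def2-TZVP//B3LYP-D3(BJ)/def2-SVP raises the barrier, counted from the separated molecules, by 7.9 kcal/mol, both in electronic energy in the gas phase. For the final single point, set against B3LYP-D3(BJ)/def2-SVP, ωB97M-V/def2-TZVP//B3LYP-D3(BJ)/def2-SVP raises the barrier, counted from the separated molecules, by 5.9 kcal/mol, both in electronic energy in the gas phase.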